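Which bonds change in `Fc1ccccc1[C:3]1=[CH:6][CH2:11][CH:1]=[CH:9][CH2:10]1>>Fc1ccccc1-[c:3]1[cH:6][cH:11][cH:1][cH:9][cH:10]1.[H][H]`, and what barrier does this step have? As drawn, from left to right, this step is a loss of dihydrogen from a cyclohexa-1,4-diene to an arene. One bond has to be made, H11-H10, and two have to be broken, H11-C11 and C10-H10.

The reactant `Fc1ccccc1[C:3]1=[CH:6][CH2:11][CH:1]=[CH:9][CH2:10]1` holds a ring of six carbons, in the sequence C3, C6, C11, C1, C9, C10, closed by the bond from C10 back to C3. Two double bonds are drawn in this ring, C6-C3 and C9-C1. C11 stands between them on one side and C10 on the other. These two carbons are the methylene carbons of the ring, and each bears two hydrogens. H11 is one of the pair on C11, and H10 is one of the pair on C10. C6, C1 and C9 each bear one hydrogen. C3 bears no hydrogen; it carries a fluorophenyl group through a single bond, and the fluorine of that group stands on the carbon next to the point of attachment. C10 is a direct neighbour of C3, whereas C11 is separated from C3 by C6.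

The two hydrogens that have to meet start on different carbons. C11 and C10 stand across the ring from each other, three ring bonds apart along either path. No charge is drawn on any atom.

Within the ring, C11-C6, C11-C1, C3-C10 and C10-C9 are drawn single in the reactant and gain double-bond character. C6-C3 and C9-C1 are drawn double in the reactant and lose some double-bond character as the ring becomes aromatic.

New in the product `Fc1ccccc1-[c:3]1[cH:6][cH:11][cH:1][cH:9][cH:10]1` is the arene ring: C11 and C10 now bear one hydrogen each, and C3 keeps its fluorophenyl group as the second ring of a biphenyl. H11 and H10 leave as `[H][H]`.

Both barriers count from the reactant at its lowest located minimum, at B3LYP-D3(BJ)/def2-SVP, with geometries and harmonic frequencies of that level, as an ideal gas at 298.15 K and 1 atm; in this class one molecule passes through the saddle point. Added here are the changes in zero-point energy and thermal enthalpy and the entropy term, which is minus the temperature times the change in entropy. A correction of -3.7 kcal/mol leads from 45.9 kcal/mol in electronic energy to 42.2 kcal/mol in free energy. In the 74 reactions counted for this class the median correction is -4.0 kcal/mol, four in five from -4.3 kcal/mol to -3.5 kcal/mol; here it lies inside that range. Taking 4.0 kcal/mol off the electronic barrier of each of these reactions gave the one in free energy to within 0.5 kcal/mol in at least four cases in five: the margin to keep. Here: 45.9 kcal/mol less 4.0 kcal/mol leaves 41.9 kcal/mol, against 42.2 kcal/mol computed: 0.3 kcal/mol apart, inside the margin.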